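Student: Here is the step, `[N:6]1([C@@H](C2CCCCC2)c2n(C)c3c(c2C[C@@H]1C(=O)OC)cccn3)CCC[CH2:3][Br:4]>>c12c3C[C@@H]([N+:6]4([C@H](c3n(C)c2nccc1)C1CCCCC1)CCC[CH2:3]4)C(=O)OC.[Br-:4]`; how high is its barrier, and how long are the two changing bonds at the transition state?

Tutor: On seeing these structures, the forecaster pictured N6 attacking C3 of its own arm from the back while bromide left. It reasoned that a neutral molecule would become an ion pair here. The drawing shows a ring closure in which an amine drives out bromide from its own chain. Read off the drawing, N6 is bonded to the carbon bearing the cyclohexyl group, to the carbon bearing the ester group, and to the chain that ends in C3 and Br4. N6-C3 forms and C3-Br4 breaks. In the product N6 carries a formal positive charge, and bromide stands apart as an anion.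

Now the height of the step. The forecaster reasoned that the barrier would come mainly from the cost of separating charge. It expected the departing bromide to gain some help from the pull of the incipient ammonium centre. The forecaster argued, mistakenly, that the fused aromatic system should help to spread the charge; saturated carbons cut that system off from conjugation with N6 and C3. The short chain should bend the nitrogen-carbon-bromine angle away from linear, and that bend should cost some energy. The forecaster judged that the ester group should reduce the electron density on N6. The two flanking substituents should make the new spiro centre costly, and they should push the barrier above that of a simple amino bromide. The forecaster concluded that C3-Br4 should be strongly stretched at the transition state. It expected N6-C3 to be fairly advanced, and those neighbours should keep it slightly long.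

The structures and energies are those of a neural network potential named OrbMol v2. The scale is gas-phase electronic energy, from the minimum at the start of the path, if nothing else is said. The balance of the step is a reaction energy that comes to -0.4 kcal/mol from one end of the path to the other, with the products still together as an ion pair. For the height, the computed answer is a 27.6 kcal/mol barrier; the blind forecast of 24.5 kcal/mol for the barrier ended up 3.1 kcal/mol too low. The barrier comes from a single initial conformer.

Bond orders are of Wiberg's kind, computed with GFN2-xTB. At the transition state the calculation shows a bond order of 0.37 for N6-C3 at the transition state and a bond order of 0.51 for C3-Br4.

Now the lengths. The reactant shows C3-Br4 measuring 1.95 Å at the reactant end of the path, and the product shows N6-C3 measuring 1.54 Å at the path's product end. For the breaking bond at the transition state, the optimised structure has C3-Br4 of length 2.54 Å in the transition structure; the guess of 2.60 Å for C3-Br4 proved 0.06 Å too long. The forming bond stands as N6-C3 at 1.98 Å at the saddle point; the forecast of 2.08 Å for N6-C3 was 0.10 Å too long. The potential was fitted to ωB97M-V/def2-TZVPD.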